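`C/[CH:4]=[CH:1]/[CH2:9][O:5]/[CH:2]=[CH:6]/C1OCCO1>>C[C@H:4]([CH:1]=[CH2:9])[C@H:6](C1OCCO1)[CH:2]=[O:5]`

`C/[CH:4]=[CH:1]/[CH2:9][O:5]/[CH:2]=[CH:6]/C1CC1>>C[C@@H:4]([CH:1]=[CH2:9])[C@@H:6](C1CC1)[CH:2]=[O:5]`

Each of the two reactions drawn here, read from left to right, is a Claisen-type [3,3]-sigmatropic rearrangement of an allyl vinyl or allyl aryl ether, sulfide or amine.

One change separates the two structures: the group on C6. The 1,3-dioxolan-2-yl member has a five-membered ring there, three carbons and two oxygens, joined to C6 through the carbon between the two oxygens. The cyclopropyl member has a three-membered ring of carbon there. Nothing else differs in the reactants. Each reactant is an ether. O5 links an allyl chain, attached through C9, to a vinyl unit, attached through C2. The allyl chain has its double bond between C1 and C4, and C4 carries a methyl group. The vinyl unit has its double bond between C2 and C6. Read as a chain, the reacting atoms run C4, C1, C9, O5, C2, C6. For both reactions, C6-C4 forms and O5-C9 breaks. C2-O5 rises to a double bond, and so does C9-C1. C6-C2 drops to a single bond, and so does C1-C4. Note for later: the changed group sits directly on C6, an atom that gains a bond. Each product is an aldehyde, with C2 and O5 as the aldehyde group on C6. C6 also bears the changed group and is bonded to C4, which carries the methyl group and a terminal vinyl group made of C1 and C9.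

The barriers are given in electronic energy, in the gas phase; two barriers that lie 1.0 kcal/mol or less apart count as too close to call; no structure is optimised anew for either level: the geometries are those of B3LYP-D3(BJ)/def2-SVP; either member's barrier starts from the reactant at its lowest located minimum. At B3LYP/def2-SVP the barrier is 31.7 kcal/mol for the 1,3-dioxolan-2-yl member and 30.3 kcal/mol for the cyclopropyl member, a gap of 1.4 kcal/mol with the cyclopropyl member as the lower. The 1,3-dioxolan-2-yl member's barrier stands at 27.7 kcal/mol and the cyclopropyl member's at 25.0 kcal/mol at B3LYP-D3(BJ)/def2-SVP; between the two lies a gap of 2.7 kcal/mol, the cyclopropyl member being the lower. From B3LYP/def2-SVP to B3LYP-D3(BJ)/def2-SVP the 1,3-dioxolan-2-yl member's barrier moves by -4.0 kcal/mol and the cyclopropyl member's by -5.3 kcal/mol; the gap between the two, counted as the cyclopropyl member's barrier less the 1,3-dioxolan-2-yl member's, changes from -1.4 kcal/mol to -2.7 kcal/mol, by 1.3 kcal/mol. For the 1,500 pairs counted in this class, which 1,538 reactions make up, 3.3 kcal/mol is the median size of a barrier's move and 0.5 kcal/mol that of a gap's; eight of ten gaps move by 1.0 kcal/mol or less; 877 of the pairs have a gap that is called at B3LYP/def2-SVP: at B3LYP-D3(BJ)/def2-SVP the order is kept in 732 of these, turned round in none and too close to call in 145; this pair is one of those counted. Turning to a further pair of the class, the gap at B3LYP-D3(BJ)/def2-SVP is usually found within 1.0 kcal/mol of the gap at B3LYP/def2-SVP; against a gap's 0.5 kcal/mol, a barrier's own median move is 3.3 kcal/mol: twice as much or more; none of these numbers says how accurate either level is. This pair's gap moves by 1.3 kcal/mol, beyond the allowance of 1.0 kcal/mol; the order of the two holds, with the cyclopropyl member the lower at B3LYP/def2-SVP as at B3LYP-D3(BJ)/def2-SVP.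

How often such an estimate holds was counted on some computed cases of the class; for further cases it may hold less often.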